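Start with the drawing. The ylide `[CH2-:2]/[N+:8](C)=[CH:7]/C#N` has a bare methylene at C2, a methyl on N8 and a cyano group on C7. The alkene in the acetyl member, `[CH2:9]=[C:4](C)C(C)=O`, has an open methylene end at C9, and next to it C4 holds a methyl group and the acetyl group. The alkene in the formyl member, `[CH2:9]=[C:4](C)C=O`, has the same open end and the same methyl on C4, with a formyl group beside it.

The two new bonds are C2-C4 and C7-C9. C9-C4 drops to a single bond and C7-N8 drops to a single bond. Either way the product is a five-membered ring of N8, C2, C4, C9 and C7, and C4 ends up with four carbon neighbours.

The varied position is the group on C4, an atom that gains a bond. Its carbonyl carbon sits directly on C4, and that carbon carries a hydrogen in the formyl member and a methyl in the acetyl member. The whole difference between the two reactions is that hydrogen against that methyl, one atom out from the reacting centre.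

From the structures one would expect the aldehyde to be the stronger acceptor. The forecaster reasoned that the acetyl methyl would raise the alkene's accepting orbital. The forecaster judged that how low that orbital lies would govern the reaction. The acetyl methyl was also expected to get in the way of C7 and its cyano group on their approach to C9. The forecaster concluded that the formyl member would have the lower barrier. The forecaster guessed a size for the gap as well.

Unless something else is named, an energy here is an electronic energy at ωB97M-V/def2-TZVP on geometries from B3LYP-D3(BJ)/def2-SVP in the gas phase, and a barrier is counted from the separated molecules. The blind forecast that the formyl member would have the lower barrier does not hold: the barrier in electronic energy above the separated molecules at ωB97M-V/def2-TZVP//B3LYP-D3(BJ)/def2-SVP in the gas phase for the acetyl member, -1.3 kcal/mol, is lower than that for the formyl member, -0.2 kcal/mol. As for the size of the gap, the blind forecast of 2.0 kcal/mol for the gap by which the formyl member would lie below the other, both barriers taken in electronic energy above the separated molecules at ωB97M-V/def2-TZVP//B3LYP-D3(BJ)/def2-SVP in the gas phase, came out 3.1 kcal/mol too large. In the calculation, the barrier in electronic energy above the separated molecules at ωB97M-V/def2-TZVP//B3LYP-D3(BJ)/def2-SVP in the gas phase of the acetyl member lies 1.1 kcal/mol below that of the formyl member.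

What do the two transition states look like? Each member here takes the exo path, with its carbonyl group s-cis to the alkene's double bond and the reacting atoms in a ring of five atoms. The bonds to ask about are the two new ones, C2-C4 at the carbon that holds the varied group and C7-C9 at the open end. The charges are IAO charges and the bond orders are of Wiberg's kind, in the IAO basis, at B3LYP-D3(BJ)/def2-SVP. The two members are about the same in the mean share of their change in bond order that the two forming bonds have made, the charge on C7, the charge on C2, the charge on C9 and the charge on C4, all at the transition state. The transition state is early in both members.

How evenly do the bonds change in each member? The calculation has a synchronicity of 0.71 at the transition state of the formyl member beside a synchronicity of 0.76 at the transition state of the acetyl member.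

Now the end of the step, the finished ring. The reaction energy in electronic energy between the separate, relaxed molecules of the two sides at ωB97M-V/def2-TZVP//B3LYP-D3(BJ)/def2-SVP in the gas phase for the formyl member, -60.8 kcal/mol, is higher than that for the acetyl member, -62.1 kcal/mol.

One more look at the barriers closes the comparison: the barrier in electronic energy above the separated molecules at B3LYP-D3(BJ)/def2-SVP in the gas phase for the formyl member, -3.8 kcal/mol, and that for the acetyl member, -4.7 kcal/mol, are about the same.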